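Here are the bonds you have to make and break in `C[S:7]C(F)(F)F.Fc1cc(F)cc([C:5](=[O:9])[O:6][OH:2])c1>>C[S@:7](C(F)(F)F)=[O:2].Fc1cc(F)cc([C:5]([OH:9])=[O:6])c1`. S7-O2 and H2-O9 form, and O2-H2 and O2-O6 break. Two other bonds change order: C5-O6 rises to a double bond and C5-O9 drops to a single bond.

Who are the partners? On the left you have `C[S:7]C(F)(F)F`, a sulfide whose sulfur S7 carries a methyl group and a trifluoromethyl group. Beside it stands the peroxy acid `[O:9]=[C:5]([O:6][OH:2])c1cc(F)cc(F)c1`. Its six-membered carbon ring holds two fluorine atoms, meta to each other. On that ring sits C5, doubly bonded to O9 and singly bonded to O6; O6 is joined to O2, and O2 carries H2.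

What happens to O2? It leaves O6 and ends up on S7, so the sulfur goes from two neighbours to three. You see that on the right in the sulfoxide `C[S@@:7](=[O:2])C(F)(F)F`, where S7 is drawn with a double bond to O2 and a defined configuration. Where does H2 go? It leaves O2 and ends up on O9, the atom drawn as the carbonyl oxygen of the peroxy acid. The acid that comes out, `[O:6]=[C:5]([OH:9])c1cc(F)cc(F)c1`, therefore has O9 as its hydroxyl oxygen and O6 as its carbonyl oxygen: the two oxygens have swapped roles at C5. The methyl and trifluoromethyl groups stay on S7 throughout, and no bond to any fluorine atom changes. You can check the count: both sides hold the same atoms, and O2 and H2 are the two that change partners. No atom on either side is drawn with a formal charge. The whole change is one step, with one saddle point between the complex of the two partners and the products.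

How high is that saddle point?

Energies are electronic, at B3LYP-D3(BJ)/def2-SVP; the barrier is counted from the complex of the two partners; each number in a solvent rests on single points at the gas-phase geometries and is set against the gas phase; 0.5 kcal/mol or less counts as about the same.

The calculation finds a barrier of 17.9 kcal/mol in the gas phase.

The conductor-like model lowers the barrier by 5.0 kcal/mol in acetonitrile and lowers it by 2.6 kcal/mol in toluene.

SMD lowers the barrier by 3.2 kcal/mol in acetonitrile and lowers it by 1.6 kcal/mol in toluene.

The two continuum models part most for acetonitrile: SMD gives a barrier 1.8 kcal/mol higher than the conductor-like model.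

The charges are IAO charges.

The named atoms are, as drawn, S7 of the sulfide and C5, O2, O6, O9 and H2 of the peroxy acid, and the bonds that change at them are S7-O2, H2-O9, O2-H2, O2-O6, C5-O6 and C5-O9.

The named atoms bear 0.74 e more charge, whatever its sign, at the transition state than at the reactant end of the path.

Take 100 steps computed alike whose named atoms bear over 0.10 e more charge, signs aside, at the transition state: acetonitrile in the conductor-like model lowers the barrier in 62 of them, leaves it about the same in 21 and raises it in 17; this step is among the 62 with the lower barrier; in SMD acetonitrile lowers this step's barrier.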